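`[CH2:1]=[N+:2]=[N-:9].C[C:3](C)=[CH:4]C1CCCC1`

The ring in which the bonds change holds five atoms: C1, N2 and N9 from one molecule, C3 and C4 from the other. The cyclopentyl member draws it in full: `[CH2:1]=[N+:2]=[N-:9].C[C:3](C)=[CH:4]C1CCCC1>>C[C:3]1(C)[CH2:1][N:2]=[N:9][C@@H:4]1C1CCCC1`. The two partners are `[CH2:1]=[N+:2]=[N-:9]`, the same in every member, and an alkene, here `C[C:3](C)=[CH:4]C1CCCC1`. Two bonds form and close the ring, C1-C3 and N9-C4. In the drawing, C1-N2 drops to a single bond and C3-C4 drops to a single bond. All five members share this ring and these bonds.

What differs from member to member? One group: the one on C4, the alkene carbon that takes up N9. C3 keeps its two methyl groups throughout. In the cyclopentyl member a ring carbon stands on C4. In the tert-butyl member, `C[C:3](C)=[CH:4]C(C)(C)C`, it is a carbon bearing three methyl groups, and in the isobutyl member, `C[C:3](C)=[CH:4]CC(C)C`, a methylene carbon. The tert-butoxy member, `C[C:3](C)=[CH:4]OC(C)(C)C`, puts an oxygen directly on C4. The dimethoxymethyl member, `COC([CH:4]=[C:3](C)C)OC`, has a carbon there again, and that carbon bears two oxygens. Three groups hold carbon and hydrogen alone. Two hold oxygen, one bond away from C4 in the tert-butoxy member and two bonds away in the dimethoxymethyl member.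

How high is the climb to the transition state? Unless something else is named, an energy here is an electronic energy at ωB97M-V/def2-TZVP on geometries from B3LYP-D3(BJ)/def2-SVP in the gas phase and a barrier is counted from the separated molecules. Two of the carbon groups come as a pair: the barrier in electronic energy above the separated molecules at ωB97M-V/def2-TZVP//B3LYP-D3(BJ)/def2-SVP in the gas phase for the cyclopentyl member, 20.4 kcal/mol, and that for the tert-butyl member, 20.4 kcal/mol, are about the same. A second pair sets the methylene carbon on C4 beside the oxygen on C4: the barrier in electronic energy above the separated molecules at ωB97M-V/def2-TZVP//B3LYP-D3(BJ)/def2-SVP in the gas phase for the isobutyl member, 21.0 kcal/mol, and that for the tert-butoxy member, 21.6 kcal/mol, are about the same. The group with two oxygens remains: the lowest barrier in electronic energy above the separated molecules at ωB97M-V/def2-TZVP//B3LYP-D3(BJ)/def2-SVP in the gas phase in the series is 16.9 kcal/mol, for the dimethoxymethyl member. Over all five members the calculation has a range of 4.7 kcal/mol between the lowest and the highest value of the barrier in electronic energy above the separated molecules at ωB97M-V/def2-TZVP//B3LYP-D3(BJ)/def2-SVP in the gas phase in the series.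

Does the reaction energy change from member to member along with these barriers? In rising order of the reaction energy in electronic energy between the separate, relaxed molecules of the two sides at ωB97M-V/def2-TZVP//B3LYP-D3(BJ)/def2-SVP in the gas phase: the dimethoxymethyl member, -40.0 kcal/mol; the tert-butyl member, -38.7 kcal/mol, and the cyclopentyl member, -38.4 kcal/mol, and the tert-butoxy member, -38.1 kcal/mol, and the isobutyl member, -37.9 kcal/mol, about the same.

The next questions concern the transition state itself, and for them charges are IAO charges and bond orders are Wiberg bond orders in the IAO basis, at B3LYP-D3(BJ)/def2-SVP. Where on the path does it stand? The transition state is early in all five members. How long are C1-C3 and N9-C4 there, member by member? The optimised structures for the three groups of carbon and hydrogen have lengths of 2.23 Å for C1-C3 and 2.32 Å for N9-C4 at the transition state of the cyclopentyl member, lengths of 2.22 Å for C1-C3 and 2.34 Å for N9-C4 at the transition state of the tert-butyl member and lengths of 2.23 Å for C1-C3 and 2.32 Å for N9-C4 at the transition state of the isobutyl member. The two groups with oxygen give lengths of 2.21 Å for C1-C3 and 2.37 Å for N9-C4 at the transition state of the tert-butoxy member and lengths of 2.20 Å for C1-C3 and 2.36 Å for N9-C4 at the transition state of the dimethoxymethyl member.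

What charge do the reacting atoms carry at that point? For N9, the atom that meets C4, in rising order of the charge on N9 at the transition state: the tert-butoxy member, -0.15 e; the cyclopentyl member, -0.11 e, and the isobutyl member, -0.11 e, and the tert-butyl member, -0.11 e, and the dimethoxymethyl member, -0.09 e, about the same. For C3, the atom that meets C1, in rising order of the charge on C3 at the transition state: the tert-butoxy member, -0.01 e; the cyclopentyl member, 0.02 e, and the isobutyl member, 0.02 e, and the tert-butyl member, 0.02 e, and the dimethoxymethyl member, 0.03 e, about the same. For C4 itself, the atom that bears the group, in rising order of the charge on C4 at the transition state: the dimethoxymethyl member, -0.22 e; the tert-butyl member, -0.18 e, and the cyclopentyl member, -0.17 e, and the isobutyl member, -0.17 e, about the same; the tert-butoxy member, 0.02 e.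

Does the charge on C4 at the transition state go along with the barrier?

Among the five members, in every pair that differs in both, the lower barrier in electronic energy above the separated molecules at ωB97M-V/def2-TZVP//B3LYP-D3(BJ)/def2-SVP in the gas phase goes with the more negative charge on C4 at the transition state.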